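Let us begin at the reactant end of the path, before any bond has started to change. Here is the whole step as drawn: `CO[CH2:8][CH2:2][S@:3](C)=[O:9]>>CO[CH:8]=[CH2:2].C[S:3][OH:9]`. The reactant is the open-chain molecule `COCC[S@](C)=O`, and the two products are `C=COC` and `CSO`. As drawn, from left to right, this step is a sulfoxide syn elimination.

Now walk along the reactant with me. What do you meet, reading the drawing from the left? A methyl group on an oxygen atom, and that oxygen is bonded to C8. So a methoxy group sits directly on one of the reacting carbons. C8 carries two hydrogens, and one of them is named H8. Next to C8 stands C2, a methylene carbon with no substituent beyond its two hydrogens, and C2 is bonded to S3. And what does S3 bear? It carries a methyl group and O9, which is drawn with a double bond to sulfur. S3 also has a defined configuration in the drawing, so the reactant is drawn as one stereoisomer at sulfur.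

Which bonds have to change to get from this one molecule to the two products? Compare the labels on both sides. One bond forms, H8-O9. Two bonds break, H8-C8 and C2-S3. So H8 leaves carbon and ends up on O9, and the chain is cut between C2 and S3.

What becomes of the two carbons? C8-C2 rises to a double bond. The methoxy group stays on C8, which now carries one hydrogen and is doubly bonded to C2, and C2 is a methylene end. That product is methyl vinyl ether.

And the sulfur fragment? S3 keeps its methyl group and stays bonded to O9, but the sulfur-oxygen bond, drawn double in the reactant, is drawn single in the product, where O9 carries the former H8. That product is methanesulfenic acid. Its sulfur has two neighbours and carries no stereo mark. The methyl group on S3 and the methoxy group on C8 come through the step as drawn, each on the atom where it began. One molecule goes in, and two come out.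

Counted from the minimum at the reactant end of the path, the energies are electronic, at B3LYP-D3(BJ)/def2-SVP in the gas phase; how far a bond has come is measured by the share made of its change in Wiberg bond order from end to end of the path. 26.0 kcal/mol is the barrier, -0.7 kcal/mol the reaction energy. The saddle point has H8-O9 at 1.29 Å (bond order 0.40), H8-C8 at 1.33 Å (bond order 0.48) and C2-S3 at 2.44 Å (bond order 0.40). On the mean the three forming and breaking bonds have come 50% of their way at the saddle point; the 70 steps of its class computed alike show a median of 50%, eight of ten between 49% and 52%: this step lies at that median. Cut in two at their median reaction energy, +1.4 kcal/mol, these steps stand so: the half with the lower reaction energies has its saddle points at a median of 50%, the other half at 51%: within a point of each other: in this class the two halves do not part; this step is of the half with the lower reaction energies. Three classes computed alike, in the order of their median reaction energies, each with that median and with the median of how far the bonds have come at its saddle points: 44 steps of the kind an uncatalysed four-centre hydrosilylation of a carbonyl group: -36.5 kcal/mol, 42%; 64 steps of the kind a 1,3-dipolar cycloaddition of a diazo compound to a thiocarbonyl group: -21.1 kcal/mol, 32%; this step's own class, 70 steps: +1.4 kcal/mol, 50%. Eight of ten or more of the steps of this step's class keep within 2 points of its median; allow for as much on a next step of the class. Oxidised sulfur needs a larger basis than def2-SVP. With the geometries unchanged, a better level, ωB97M-V/def2-TZVP, gives this step a barrier of 38.7 kcal/mol. For steps of this kind ωB97M-V/def2-TZVP puts the reaction energy about 9 kcal/mol higher than B3LYP-D3(BJ)/def2-SVP does, which would make it about +8 kcal/mol for this step. In electronic energy the step is therefore uphill, not downhill. At ωB97M-V/def2-TZVP the median reaction energy for this step's class would be about +10 kcal/mol in place of +1.4 kcal/mol. At ωB97M-V/def2-TZVP the median reaction energy for the 1,3-dipolar cycloaddition of a diazo compound to a thiocarbonyl group would be about -29 kcal/mol in place of -21.1 kcal/mol.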